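How high is the barrier of the step `C1CC1[N+:1](=[CH2:9])[O-:7].C[C:6](C)=[CH:5]C(F)F>>C[C:6]1(C)[O:7][N:1](C2CC2)[CH2:9][C@@H:5]1C(F)F`, how long are its two forming bonds at the transition state, and what does that transition state look like?

On seeing the structures the forecaster thought that the alkene would be electron-neutral. Its two methyl groups should donate and its difluoromethyl group should withdraw weakly by induction.

As drawn, from left to right, this step is a 1,3-dipolar cycloaddition of a nitrone to an alkene.

Partner A is `[CH2:9]=[N+:1]([O-:7])C1CC1`, which bears N1, O7 and C9, and partner B is `C[C:6](C)=[CH:5]C(F)F`, which bears C5 and C6.

In partner A, C9 is the unsubstituted carbon, N1 carries the cyclopropyl group and a formal positive charge, and O7 carries a formal negative charge. In partner B, C5 bears the difluoromethyl group and C6 bears the two methyl groups. Two bonds form, C9-C5 and O7-C6, and a ring of five atoms closes through O7, N1, C9, C5 and C6. C9-N1 drops to a single bond and C5-C6 drops to a single bond. In the product the cyclopropyl group is still on N1, the difluoromethyl group is still on C5 and the two methyl groups are still on C6.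

The forecaster expected a moderate frontier orbital gap with this alkene. It reasoned that C6 would have to rehybridize and that this should raise the barrier somewhat. The forecaster assumed that the complex of the two partners would already pay part of the entropy cost. The forecaster inferred its barrier from these points.

The forecaster reasoned from the unsubstituted C9 that C9-C5 would be the shorter forming bond. It reasoned from the tertiary C6 that O7-C6 would be the longer one. It also argued that bond formation at oxygen would trail. The forecaster expected both distances to stay above the final bond lengths. The forecaster judged that the ring geometry would already be set, and it concluded that the transition state would be central.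

How long are the forming bonds in the computed saddle point? The optimised structure has a C9-C5 distance of 2.21 Å at the transition state.

The forecast of 2.20 Å for C9-C5 is 0.01 Å shorter than the calculated value and counts as a hit.

The second forming bond appears with an O7-C6 distance of 2.14 Å.

The forecast of 2.45 Å for O7-C6 is 0.31 Å longer than the calculated value. The guess that C9-C5 would be the shorter forming bond and O7-C6 the longer does not hold.

The closed ring has a C9-C5 distance of 1.54 Å at the product end of the path and an O7-C6 distance of 1.46 Å.

How far have the bonds come at the saddle point? The charges are IAO charges and the bond orders are of Wiberg's kind, in the IAO basis, at B3LYP-D3(BJ)/def2-SVP. The two new bonds stand at a C9-C5 bond order of 0.36 at the transition state and an O7-C6 bond order of 0.31. Within the partners the structure carries a C9-N1 bond order of 1.39, a C5-C6 bond order of 1.45 and an N1-O7 bond order of 1.20. C9-C5 has covered 38% of the way to its product bond order, and O7-C6 has covered 34% of the way to its product bond order. C9-C5 and O7-C6 are about equally far along at the transition state, and the step has a synchronicity of 0.96 at the transition state. The path has a single stage. The two forming bonds have made 36% of their change in bond order on average at the transition state.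

The blind forecast that the transition state would be central does not hold: this is an early transition state.

Where does the charge sit on the four reacting atoms? The calculation places -0.27 e on C9 at the reactant end of the path and -0.18 e on C9 at the transition state. The oxygen end of the dipole shows -0.52 e on O7 at the reactant end of the path and -0.45 e on O7 at the transition state. One alkene carbon has -0.22 e on C5 at the reactant end of the path and -0.23 e on C5 at the transition state. Its neighbour has 0.08 e on C6 at the reactant end of the path and 0.11 e on C6 at the transition state.

What do the frontier orbitals of the two molecules look like? Partner A has the HOMO of partner A at -6.0 eV at B3LYP-D3(BJ)/def2-SVP and the LUMO of partner A at -0.8 eV at B3LYP-D3(BJ)/def2-SVP. Partner B has the HOMO of partner B at -7.3 eV at B3LYP-D3(BJ)/def2-SVP and the LUMO of partner B at -0.3 eV at B3LYP-D3(BJ)/def2-SVP. The gap from the HOMO of partner A to the LUMO of partner B at B3LYP-D3(BJ)/def2-SVP, 5.8 eV, is smaller than the gap from the HOMO of partner B to the LUMO of partner A at B3LYP-D3(BJ)/def2-SVP, 6.5 eV.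

Energies come next. The setting, unless another is named: free energy (low modes after Grimme, 1 M), ωB97M-V/def2-TZVP//B3LYP-D3(BJ)/def2-SVP, the gas phase, with a barrier measured from the complex of the two partners.

What does it cost the partners to reach the saddle-point geometry? The electronic distortion energy of partner B at B3LYP-D3(BJ)/def2-SVP in the gas phase, 10.0 kcal/mol, is smaller than that of partner A, 17.6 kcal/mol. Next comes an electronic interaction energy of -19.6 kcal/mol between the two distorted partners at the transition state at B3LYP-D3(BJ)/def2-SVP in the gas phase.

For the whole step the computed profile has a reaction energy of -24.0 kcal/mol at ωB97M-V/def2-TZVP//B3LYP-D3(BJ)/def2-SVP in the gas phase, in free energy (low modes after Grimme, 1 M), between the minima at the two ends of the path.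

The last question is the barrier in free energy. On the geometries optimised at B3LYP-D3(BJ)/def2-SVP, the saddle point's and those of the minima on both sides, the barrier in free energy (low modes after Grimme, 1 M) above the complex of the two partners in the gas phase comes to 16.7 kcal/mol at B3LYP-D3(BJ)/def2-SVP, 16.9 kcal/mol at B3LYP-D3(BJ)/6-31G(d), 17.5 kcal/mol at M06-2X/6-31G(d), 19.4 kcal/mol at M06-2X/def2-TZVP and 18.6 kcal/mol at ωB97M-V/def2-TZVP.

The blind forecast of 24.0 kcal/mol for the barrier in free energy (low modes after Grimme, 1 M) above the complex of the two partners at ωB97M-V/def2-TZVP//B3LYP-D3(BJ)/def2-SVP in the gas phase lies 5.4 kcal/mol over the calculated value.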